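`CN=[C:4]=[N:7]C.Clc1ccc([C:5](=[O:8])[OH:3])cc1`

Question: what has to happen to N7-H3, C4-O8 and O3-H3 in `CN=[C:4]=[N:7]C.Clc1ccc([C:5](=[O:8])[OH:3])cc1>>C/N=[C:4](/[NH:7]C)[O:8][C:5](c1ccc(Cl)cc1)=[O:3]`, and what stands at the reacting atoms on each side?

As drawn, from left to right, this step is an addition of a carboxylic acid to a carbodiimide over a ring of six, giving the O-acylisourea.

Two bonds form, N7-H3 and C4-O8, and one breaks, O3-H3. On the left stand two molecules. One is a carbodiimide: its central carbon C4 has two double bonds to nitrogen, one to N7 and one to another nitrogen that bears no label, and each of these nitrogens carries a methyl group. The other is para-chlorobenzoic acid: its carboxyl carbon C5 is attached to the benzene ring, double-bonded to O8 and single-bonded to O3, and O3 carries H3. The chlorine stands on the ring carbon opposite the one that bears C5.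

On the right stands one molecule, the O-acylisourea. H3 passes from O3 to N7, which now bears the former H3, its methyl group and C4. N7-C4 drops to a single bond. C4 has three neighbours: N7, O8 and the unlabelled nitrogen, which is joined to it by a double bond and carries its methyl group. O8-C5 drops to a single bond, and O8 now links C4 to C5. C5-O3 rises to a double bond, and O3 is the carbonyl oxygen, with no hydrogen on it. C5 bears O3, O8 and the chlorinated ring.

Electronic energies in the gas phase are used throughout; one set of geometries, optimised at B3LYP-D3(BJ)/def2-SVP, serves both levels; by reaction energy is meant the difference between the separate, relaxed molecules of the two sides. From B3LYP-D3(BJ)/def2-SVP to ωB97M-V/def2-TZVP this step's reaction energy goes from -21.0 kcal/mol to -18.9 kcal/mol: a shift of +2.1 kcal/mol. Within the class, over 49 counted steps, the same change of level shifts the reaction energy by +2.3 kcal/mol in the median, by +2.0 kcal/mol to +3.1 kcal/mol in eight of ten; this step, one of those counted, lies inside that span. For a further step in this class, the class's rule gives that step's reaction energy at ωB97M-V/def2-TZVP as the one at B3LYP-D3(BJ)/def2-SVP plus 2.3 kcal/mol; 0.8 kcal/mol is the margin, as far as that span reaches from the median; the margin tells how well the one level can stand in for the other in this class, not how accurate either is. Worked on this step, -21.0 kcal/mol plus 2.3 kcal/mol makes -18.7 kcal/mol; the value computed at ωB97M-V/def2-TZVP is -18.9 kcal/mol, a gap of 0.2 kcal/mol, inside the margin.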